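`C[C@@H:2]1[CH:1]=[C:5](c2ccccn2)[CH2:4][S:9]1(=O)=O`

C2-S9 and C4-S9 are the bonds at stake in `C[C@@H:2]1[CH:1]=[C:5](c2ccccn2)[CH2:4][S:9]1(=O)=O>>C/[CH:2]=[CH:1]/[C:5](c1ccccn1)=[CH2:4].O=[S:9]=O`. The step drawn here, read from left to right, is a cheletropic loss of sulfur dioxide from a 3-sulfolene to a diene. On the left stands one molecule, a five-membered ring of S9, C2, C1, C5 and C4. S9 carries two oxygens, each drawn with a double bond, and is joined to both C2 and C4. C2 is a stereocentre and bears a methyl group and a hydrogen. C1 bears a hydrogen and is double-bonded to C5. C5 carries a pyridine ring, attached through the ring carbon next to its nitrogen, and C4 is a methylene group. On the right stand two molecules. One is sulfur dioxide, S9 with its two oxygens. The other is an open chain running from the methyl carbon through C2, C1 and C5 to C4. C2-S9 and C4-S9 both break. No new bond joins two atoms that were unbonded on the left. C2-C1 rises to a double bond, drawn trans, with the methyl group on C2 and C5 on opposite sides. C5-C4 rises to a double bond, which leaves C4 a methylene end. C1-C5 drops to a single bond. C2 is no stereocentre on the right. One set of geometries, optimised at B3LYP-D3(BJ)/def2-SVP, serves both levels; the energies are electronic, in the gas phase; each reaction energy is taken between the separate, relaxed molecules of the two sides. This step's reaction energy reads 5.6 kcal/mol at B3LYP/def2-SVP and 13.0 kcal/mol at B3LYP-D3(BJ)/def2-SVP: a shift of +7.4 kcal/mol. Over 493 counted steps of this class, the median shift is +7.6 kcal/mol and eight of ten fall between +6.3 kcal/mol and +10.1 kcal/mol; this step is among those counted and lies inside that span. For a further step in this class, add 7.6 kcal/mol to the value at B3LYP/def2-SVP, and the result estimates that step's reaction energy at B3LYP-D3(BJ)/def2-SVP, usually to within 2.5 kcal/mol, as far as that span reaches from the median; that margin is on the change of level alone. This step by the rule: 5.6 kcal/mol plus 7.6 kcal/mol comes to 13.2 kcal/mol; the value computed at B3LYP-D3(BJ)/def2-SVP is 13.0 kcal/mol, 0.2 kcal/mol away, inside the margin.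

How often such an estimate holds was counted on some computed cases of the class; for further cases it may hold less often.

On the same geometries the more reliable ωB97M-V/def2-TZVP gives this step a reaction energy of +20.8 kcal/mol.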